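Looking at `Brc1ccc([CH2:5][OH:1])cc1.C[C:2](C(F)(F)F)=[O:7]>>Brc1ccc([CH:5]=[O:1])cc1.C[C@@H:2](C(F)(F)F)[OH:7]`, the forecaster reasoned that H5 would have to move to C2 as a hydride and H1 to O7 as a proton in one event, with no metal or base to help. As drawn, from left to right, this step is an uncatalysed transfer of two hydrogens from an alcohol to a carbonyl group. Partner A is `[OH:1][CH2:5]c1ccc(Br)cc1`, which bears O1, H5, C5 and H1, and partner B is `C[C:2](=[O:7])C(F)(F)F`, which bears C2 and O7. The drawing itself fixes what is at stake: H5-C5 and O1-H1 break, H5-C2 and H1-O7 form, C5-O1 rises to a double bond and C2-O7 drops to a single bond. C2 carries a methyl group and the trifluoromethyl group, and C5 is joined to a ring that bears bromine.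

What can be said from the structures alone? The forecaster reasoned that the trifluoromethyl group would make C2 a strong acceptor and lower the barrier. It concluded that the group should still leave the full penalty of a neutral double transfer largely in place. The forecaster expected donor and acceptor to be nearly balanced, and it pictured a transition state roughly midway, with H5 shared about equally between C5 and C2. It expected H5-C5 to be the shorter of those two contacts because C2 would be activated.

Each of these claims needs its own test. The plainest test asks where H5 stands at the saddle point. Seen from C5, the path runs from an H5-C5 distance of 1.11 Å at the reactant end of the path to an H5-C5 distance of 1.36 Å at the transition state. The forecast of 1.36 Å for H5-C5 was exactly right, which counts as a hit.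

The same question goes to the receiving carbon. Seen from C2, the path ends at an H5-C2 distance of 1.11 Å at the product end of the path and passes through an H5-C2 distance of 1.34 Å at the transition state. The forecast of 1.42 Å for H5-C2 was 0.08 Å too long, which counts as a hit.

H1 needs a look of its own. On the oxygen it leaves, the calculation has an O1-H1 distance of 0.97 Å at the reactant end of the path and then an O1-H1 distance of 1.12 Å at the transition state. On the oxygen that receives it, the saddle point has an H1-O7 distance of 1.28 Å, and the path ends at an H1-O7 distance of 0.98 Å at the product end of the path.

Distances locate atoms, yet the look of the transition state depends on how far each bond has changed. Charges are IAO charges and bond orders are Wiberg bond orders in the IAO basis, at B3LYP-D3(BJ)/def2-SVP. For the moving H5, H5-C5 has covered 52% of the way to its product bond order at the transition state, and H5-C2 has covered 50% of the way to its product bond order. For the moving H1, O1-H1 has covered 42% of the way to its product bond order, and H1-O7 has covered 43% of the way to its product bond order. The two carbon-oxygen bonds stand at a C5-O1 bond order of 1.26 and a C2-O7 bond order of 1.34. Across the four main bonds, on average the four forming and breaking bonds stand at 47% of their change in bond order, and the optimised structure has a synchronicity of 0.94 at the transition state. The blind forecast that the transition state would be central holds: this is a central transition state.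

Does the path pause anywhere on the way? The path has a single stage. Next comes the question of whether electrons pass between the molecules. Partner A has given up 0.27 e of charge at the transition state, and partner B has taken up 0.27 e of charge at the transition state. Which pair of frontier orbitals lies closer? The gap from the HOMO of partner B to the LUMO of partner A at B3LYP-D3(BJ)/def2-SVP, 7.2 eV, is larger than the gap from the HOMO of partner A to the LUMO of partner B at B3LYP-D3(BJ)/def2-SVP, 5.0 eV.

That leaves the energies, and a careful reader wants their terms fixed in advance: what follows is electronic energy at ωB97M-V/def2-TZVP on geometries from B3LYP-D3(BJ)/def2-SVP in the gas phase wherever nothing else is named, with each barrier counted from the separated molecules. What does it cost to bend the two molecules into their shapes at the saddle point? The electronic distortion energy of partner B at B3LYP-D3(BJ)/def2-SVP in the gas phase, 15.8 kcal/mol, is smaller than that of partner A, 38.3 kcal/mol. Against that bill stands an electronic interaction energy of -39.9 kcal/mol between the two distorted partners at the transition state at B3LYP-D3(BJ)/def2-SVP in the gas phase. The step as a whole comes with a reaction energy in electronic energy between the separate, relaxed molecules of the two sides at ωB97M-V/def2-TZVP//B3LYP-D3(BJ)/def2-SVP in the gas phase that comes to -8.1 kcal/mol.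

How high, then, is the climb? A preliminary answer is a 14.3 kcal/mol barrier in electronic energy above the separated molecules at B3LYP-D3(BJ)/def2-SVP in the gas phase. The second answer is a 24.7 kcal/mol barrier in electronic energy above the separated molecules at ωB97M-V/def2-TZVP//B3LYP-D3(BJ)/def2-SVP in the gas phase. The blind forecast of 38.0 kcal/mol for the barrier in electronic energy above the separated molecules at ωB97M-V/def2-TZVP//B3LYP-D3(BJ)/def2-SVP in the gas phase was 13.3 kcal/mol too high.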